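`C[CH:6]=[O:1].C[C:3]#[C:2]N`

Question: what does replacing the hydrogen on C2 of the alkyne by an amino group do to the barrier of its ring closure with acetaldehyde, and to the transition state?

Read the structures as drawn. The aldehyde `C[CH:6]=[O:1]` is common to both members; C6 carries a methyl group and a hydrogen and is double-bonded to O1. The alkyne of the amino member is `C[C:3]#[C:2]N`, that of the hydrogen member `C[C:3]#[CH:2]`. In both, C3 carries a methyl group. The varied group stands on C2, an atom that itself receives a new bond. Between reactants and product, C6-C2 forms and O1-C3 forms. C6-O1 drops to a single bond. The alkyne triple bond becomes the double bond of the ring. The products, `CC1=C(N)[C@H](C)O1` and `CC1=CC(C)O1`, are rings of four atoms, and the reacting atoms form a ring of four atoms at the transition state as well.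

From the structures alone, the forecaster reasoned that joining two pi bonds in this manner is poorly matched and should demand charge separation at the transition state. It reasoned that the methyl group of the hydrogen member could give such charge scant support. The forecaster pictured negative charge gathering on O1 and positive charge on C3, and it mistakenly thought that the nitrogen lone pair on the neighbouring C2 could spread onto that positive centre; that lone pair can directly stabilise a cation on C2, but is not conjugated with the empty orbital of one on C3. The forecaster therefore expected the amino member to have the clearly lower barrier, and it expected the gap to be large rather than marginal.

A word on conventions comes next: unless something else is named, an energy here is an electronic energy at B3LYP-D3/TZVP in the gas phase, and a barrier is counted from the separate reactants, each as the data set optimised it on its own. The energies are the RGD1 data set's own, at B3LYP-D3/TZVP; the set assigned each saddle point to its reaction with a trained classifier and reports no path followed from any of them at a DFT level; bond orders and charges are ours, at B3LYP-D3(BJ)/def2-SVP on the data set's geometries. On which member has which barrier: the blind forecast that the amino member would have the lower barrier holds: the barrier in electronic energy at B3LYP-D3/TZVP in the gas phase (above the separate reactants, each as the data set optimised it on its own) for the hydrogen member, 54.6 kcal/mol, is higher than that for the amino member, 52.8 kcal/mol. Stated as a difference, the barrier in electronic energy at B3LYP-D3/TZVP in the gas phase (above the separate reactants, each as the data set optimised it on its own) of the amino member lies 1.8 kcal/mol below that of the hydrogen member. As for the size of that gap, the blind forecast of 12.0 kcal/mol for the gap by which the amino member would lie below the other, both barriers taken in electronic energy at B3LYP-D3/TZVP in the gas phase (above the separate reactants, each as the data set optimised it on its own), came out 10.2 kcal/mol too large.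

Now the two transition states, with one definition in advance: bond orders are Wiberg bond orders in the IAO basis, at B3LYP-D3(BJ)/def2-SVP on the data set's geometries. The amino group stands on C2. The bond to ask about at the outset is the one made at that atom, set against its partner. In the calculation, C6-C2 is further along than O1-C3 at the transition state of the amino member. Likewise, at the transition state of the hydrogen member, C6-C2 is further along than O1-C3. Setting the shares of the forming bonds side by side, the two members are about the same in the mean share of their change in bond order that the two forming bonds have made, the share of its change in bond order that C6-C2 has made and the share of its change in bond order that O1-C3 has made, all at the transition state. On the position of the saddle point, the transition state is early in both members. How evenly the four bonds change is where the members part: the synchronicity at the transition state of the amino member, 0.61, is smaller than that at the transition state of the hydrogen member, 0.68. What remains is the energy of the product side: the reaction energy in electronic energy at B3LYP-D3/TZVP in the gas phase (between the molecules of the two sides, each as the data set optimised it on its own) for the hydrogen member, -13.8 kcal/mol, and that for the amino member, -13.6 kcal/mol, are about the same.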